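In `C[C:8](C#N)=[N+:3]=[N-:7]` the carbon C8 carries a methyl group and a cyano group and is joined to N3, which is joined in turn to the terminal nitrogen N7. In `N#C[C:5]#[C:9]C#N` each of the two alkyne carbons, C5 and C9, carries one cyano group. The product `C[C@:8]1(C#N)[N:3]=[N:7][C:9](C#N)=[C:5]1C#N` contains a ring of five atoms. To reach it, C8-C5 forms and N7-C9 forms, while C8-N3 drops to a single bond and C5-C9 drops to a double bond. C8 ends with four single bonds, still holding its methyl and cyano groups.

The forecaster reasoned that the two cyano groups should pull electron density out of the triple bond and make the alkyne a strong acceptor. It reasoned that both ends of a linear alkyne would be open to approach. The cyano group on C8 was thought to make the diazo compound a poorer nucleophile, and the methyl group was expected to offset this in part. From these points the forecaster expected an easy climb to the saddle point. For the reaction energy, the forecaster argued that two pi bonds would be exchanged for two sigma bonds. It reasoned that conjugation in the new ring should add to the gain, so that a large release of energy would result.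

A convention comes before the energies: unless something else is named, an energy here is an electronic energy at ωB97M-V/def2-TZVP on geometries from B3LYP-D3(BJ)/def2-SVP in the gas phase, and a barrier is counted from the separated molecules. For the saddle point, in which the reacting atoms form a ring of five atoms, the calculation finds a barrier of 11.9 kcal/mol in electronic energy above the separated molecules at ωB97M-V/def2-TZVP//B3LYP-D3(BJ)/def2-SVP in the gas phase. On this quantity, the blind forecast of 9.0 kcal/mol for the barrier in electronic energy above the separated molecules at ωB97M-V/def2-TZVP//B3LYP-D3(BJ)/def2-SVP in the gas phase came out 2.9 kcal/mol too low. The products lie at a -48.7 kcal/mol reaction energy in electronic energy between the separate, relaxed molecules of the two sides at ωB97M-V/def2-TZVP//B3LYP-D3(BJ)/def2-SVP in the gas phase. The blind forecast of -40.0 kcal/mol for the reaction energy in electronic energy between the separate, relaxed molecules of the two sides at ωB97M-V/def2-TZVP//B3LYP-D3(BJ)/def2-SVP in the gas phase came out 8.7 kcal/mol too high.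

From where is the barrier counted? Two molecules that meet offer a second starting point for the same saddle point. Taken from there, the climb comes out as a barrier of 15.3 kcal/mol in electronic energy above the complex of the two partners at ωB97M-V/def2-TZVP//B3LYP-D3(BJ)/def2-SVP in the gas phase. At the level of the geometries, counted from the complex of the two partners the barrier in electronic energy at B3LYP-D3(BJ)/def2-SVP in the gas phase is 5.1 kcal/mol higher than counted from the separated molecules. One caution: in a basis of this size each partner borrows the other's basis functions once the two are close, which lowers the complex and the transition state by a few kcal/mol against the separated molecules (basis-set superposition).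

The level of theory is the remaining choice, with the geometries kept as they are: the barrier in electronic energy above the separated molecules in the gas phase, always with the saddle point and the minima on both sides as optimised at B3LYP-D3(BJ)/def2-SVP, comes to 10.5 kcal/mol at B3LYP-D3(BJ)/def2-SVP, 8.9 kcal/mol at B3LYP-D3(BJ)/6-31G(d), 13.8 kcal/mol at M06-2X/def2-TZVP, 12.9 kcal/mol at ωB97X-D/def2-SVP and 11.9 kcal/mol at ωB97M-V/def2-TZVP. Each result can also be stated as a shift. For the first alternative, set against B3LYP-D3(BJ)/def2-SVP, B3LYP-D3(BJ)/6-31G(d)//B3LYP-D3(BJ)/def2-SVP lowers the barrier, counted from the separated molecules, by 1.6 kcal/mol, both in electronic energy in the gas phase. For the second, set against B3LYP-D3(BJ)/def2-SVP, M06-2X/def2-TZVP//B3LYP-D3(BJ)/def2-SVP raises the barrier, counted from the separated molecules, by 3.3 kcal/mol, both in electronic energy in the gas phase. Finally, set against B3LYP-D3(BJ)/def2-SVP, ωB97X-D/def2-SVP//B3LYP-D3(BJ)/def2-SVP raises the barrier, counted from the separated molecules, by 2.5 kcal/mol, both in electronic energy in the gas phase.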